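The bonds that change in `CC[C:9]1=[CH:2][C:7](=O)[C@H:3]1[Si](C)(C)C>>CC/[C:9]([CH:2]=[C:7]=O)=[CH:3]/[Si](C)(C)C` are C7-C3, C7-C2, C9-C3 and C2-C9. Of these, C7-C3 breaks, and the other three stay in place as bonds, each with a change of order. No bond forms between atoms that were apart.

Take the left side the way you take any starting material. It is a cyclobutenone, a four-membered ring of C9, C2, C7 and C3. C9 carries the ethyl group and is double-bonded to C2, which carries one hydrogen. C7 is the ketone carbon. C3 is the ring carbon with one hydrogen and the trimethylsilyl group, and it is a stereocentre as drawn. C3 is bonded to both C7 and C9, so cutting C7-C3 opens the ring and leaves a chain running C3, C9, C2, C7.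

Now the right side. C7 keeps its oxygen and its link to C2, and C7-C2 rises to a double bond, so C7 becomes the middle carbon of a ketene. On the other end of the chain, C9-C3 rises to a double bond and C2-C9 drops to a single bond. The product is a vinyl ketene, and the stereocentre at C3 is gone. The drawing also fixes the geometry at the C9-C3 double bond: the trimethylsilyl group on C3 stands across from the ethyl group on C9, on the same side as C2.

One molecule goes in and one comes out, so this is an isomerisation in a single step. How high is the saddle point between the ring and the open chain?

Energies are electronic, at B3LYP-D3(BJ)/def2-SVP; the barrier is counted from the minimum at the reactant end of the path; each number in a solvent rests on single points at the gas-phase geometries and is set against the gas phase; 0.5 kcal/mol or less counts as about the same. The calculation gives this ring opening a barrier of 22.5 kcal/mol in the gas phase. In the conductor-like model acetonitrile raises the barrier by 2.1 kcal/mol and toluene raises it by 1.1 kcal/mol. In SMD acetonitrile raises the barrier by 2.0 kcal/mol and toluene raises it by 1.2 kcal/mol. For each solvent the two continuum models, the conductor-like one and SMD, give barriers within 0.5 kcal/mol of each other. Charges are IAO charges. The labelled atoms are the four ring carbons as drawn, C9 with the ethyl group, C2 with its hydrogen, C7 with the oxygen and C3 with the trimethylsilyl group, and at them C7-C3 breaks, C7-C2 and C9-C3 each rise to a double bond, and C2-C9 drops to a single bond. At the transition state the labelled atoms bear 0.18 e more charge, signs aside, than at the reactant end of the path. Take 100 steps computed alike whose labelled atoms bear over 0.10 e more charge, signs aside, at the transition state: acetonitrile in the conductor-like model lowers the barrier in 64 of them, leaves it about the same in 20 and raises it in 16; this step is among the 16 with the higher barrier; in SMD acetonitrile raises this step's barrier.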